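`COc1c[n:3][c:5]([N:2]=[N+:8]=[N-:6])s1`

The azide chain, with atoms N2, N8 and N6, sits on C5 in the drawn step `COc1c[n:3][c:5]([N:2]=[N+:8]=[N-:6])s1>>COc1c[n:3]2[c:5](s1)[n:2][n:8][n:6]2`; C5 is the ring carbon between N3 and sulfur, and N3 carries no group. The tert-butyl member, `CC(C)(C)c1c[n:3][c:5]([N:2]=[N+:8]=[N-:6])s1`, is drawn with the same chain on the same carbon. One bond is drawn as new: N3-N6 forms, joining the ring nitrogen to the terminal azide nitrogen, and no bond is drawn as broken. The product `COc1c[n:3]2[n:6][n:8][n:2][c:5]2s1` has a five-membered ring of four nitrogens and one carbon, fused to the thiazole ring. The one change sits elsewhere: the ring carbon bonded to sulfur bears the methoxy group in one member and the tert-butyl group in the other. That carbon is bonded to neither N3 nor C5, and it gains and loses no bond.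

The forecaster reasoned that the barrier would be set by how readily N3 could give its lone pair to N6. It reasoned that the methoxy group would push electron density into the ring, and that the tert-butyl group would enrich the ring only slightly. The forecaster expected the remote position to weaken that push. The forecaster concluded that the methoxy member would have the lower barrier, and it guessed a size for the gap.

Unless something else is named, an energy here is an electronic energy at ωB97M-V/def2-TZVP on geometries from B3LYP-D3(BJ)/def2-SVP in the gas phase, and a barrier is counted from the reactant at its lowest located minimum. The blind forecast that the methoxy member would have the lower barrier does not hold: the barrier in electronic energy above the reactant at its lowest located minimum at ωB97M-V/def2-TZVP//B3LYP-D3(BJ)/def2-SVP in the gas phase for the methoxy member, 22.7 kcal/mol, is higher than that for the tert-butyl member, 21.6 kcal/mol. For the size of the gap, the blind forecast of 1.2 kcal/mol for the gap by which the methoxy member would lie below the other, both barriers taken in electronic energy above the reactant at its lowest located minimum at ωB97M-V/def2-TZVP//B3LYP-D3(BJ)/def2-SVP in the gas phase, came out 2.3 kcal/mol too large. Set side by side, the barrier in electronic energy above the reactant at its lowest located minimum at ωB97M-V/def2-TZVP//B3LYP-D3(BJ)/def2-SVP in the gas phase of the tert-butyl member lies 1.1 kcal/mol below that of the methoxy member.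

Now the transition states, taken one member beside the other. The bond to ask about is N3-N6, the one bond drawn as new. Charges are IAO charges and bond orders are Wiberg bond orders in the IAO basis, at B3LYP-D3(BJ)/def2-SVP. At the two ends of N3-N6, the two members are about the same in the charge on N3 and the charge on N6, all at the transition state. Along the path, the transition state is early in both members. Where the step ends, in the fused ring, the reaction energy in electronic energy between the separate, relaxed molecules of the two sides at ωB97M-V/def2-TZVP//B3LYP-D3(BJ)/def2-SVP in the gas phase for the methoxy member, -2.6 kcal/mol, and that for the tert-butyl member, -2.2 kcal/mol, are about the same. Finally, the barrier in electronic energy above the reactant at its lowest located minimum at B3LYP-D3(BJ)/def2-SVP in the gas phase for the methoxy member, 24.5 kcal/mol, and that for the tert-butyl member, 23.5 kcal/mol, are about the same.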